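How high is the barrier when the amino nitrogen of this aryl alkyne closes onto the alkyne held by gold? Read the drawing first: `[Au+:1]<-1(<-[C:7](c2ccc(c(c2[NH2:3])C(=[O:6])NC2CCCCC2)F)#[C:4]1C)<-[C:5]1N(C=CN1c1c(C)cc(C)cc1C)c1c(C)cc(C)cc1C>>[Au:1]([C:7]1=[C:4]([NH2+:3]c2c1ccc(F)c2C(NC1CCCCC1)=[O:6])C)<-[C:5]1N(C=CN1c1c(cc(cc1C)C)C)c1c(C)cc(C)cc1C`. The step is the attack of an ortho heteroatom on an aryl alkyne bound to gold. At the start Au1 bears a dimesityl imidazolylidene carbene, and the same metal holds the alkyne side-on through C4 and C7. C7 carries the aryl ring and C4 a methyl group; on the ring, the amino group N3, with its H3, sits beside the carbon bearing the alkyne, and the next carbon along carries the cyclohexyl amide with O6, followed by a fluorine. Behind both geometries and energies stands a neural network potential, OrbMol v2. The drawn end has a new ring through C7, C4, N3 and two aryl carbons, with an ammonium nitrogen at N3. As drawn, C4-N3 forms, and Au1-C4 breaks.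

The forecaster had the drawing, the kind of step, the method and a note on the starting form, and no number. The forecaster judged that the strongly donating carbene kept the gold's pull on the alkyne moderate, while the mesityl wings shielded the metal and still left room for N3 to arrive. It reasoned that the tether forced N3 onto C4, the methyl-bearing carbon, and that the alkyne had to bend strongly first, which it counted as some strain. It expected N3 to be a poor nucleophile, with the amide and the fluorine withdrawing electrons from the ring and the lone pair partly conjugated. It reasoned that a growing hydrogen bond between H3 and O6 would stabilise the developing ammonium charge late in the step, helping the end more than the saddle point. It judged the barrier moderate, paid for by bending the alkyne and slipping the gold toward C7. It weighed the new gold-vinyl bond and the new carbon-nitrogen bond against the lost alkyne hold and the charge on nitrogen, and expected modest exothermicity, with the hydrogen bond offsetting that charge cost. It expected a saddle point central to slightly late, with Au1-C4 stretched as the gold slipped to C7.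

Now the calculation. OrbMol v2 aims to copy ωB97M-V/def2-TZVPD, and a small network taught at that level on like steps corrected its electronic energies. The complex is a singly charged cation, treated without a counterion, and zero-point energy is left out of the electronic energies. The zero is the starting minimum, in gas-phase electronic energy. The answer to the question is a 14.7 kcal/mol barrier. One starting conformer stands behind the barrier. On the barrier the forecaster named 14.0 kcal/mol, which is 0.7 kcal/mol too low. The step ends 11.8 kcal/mol below its start, which leaves a return barrier of 26.5 kcal/mol. For end minus start the forecast was -7.0 kcal/mol, 4.8 kcal/mol too high.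

Now the geometry. At the transition state C4-N3 is 2.27 Å, at the end 1.50 Å. On C4-N3 at the transition state the forecaster named 2.02 Å, which is 0.25 Å too short. At the saddle point Au1-C4 is 2.65 Å; it is 2.23 Å at the start and 3.08 Å at the end. The guess of 2.60 Å for Au1-C4 at the transition state proved 0.05 Å too short. Au1-C7 moves from 2.23 Å through 2.08 Å at the saddle point to 2.04 Å, and C7-C4 moves from 1.23 Å at the start to 1.26 Å in the transition state and to 1.34 Å at the end. The angle Au1-C7-C4 reads 102° at the saddle point, against 74° at the start and 131° at the end. At the transition state the angle C5-Au1-C7 is 179°, at the end 174°. H3···O6 is 1.8 Å at the start, 1.8 Å at the saddle point and 2.3 Å at the end. That contact lengthens late in the step, so the guess of a growing hydrogen bond between H3 and O6 did not hold.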